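`C[C:1](C)([S@@+:2](c1ccc(C#N)cc1)[CH2-:6])[CH3:8]>>N#Cc1ccc([S:2][CH3:6])cc1.C[C:1](C)=[CH2:8]`

`COC[S@@+:2]([CH2-:6])[C:1](C)(C)[CH3:8]>>COC[S:2][CH3:6].C[C:1](C)=[CH2:8]`

The two reactions drawn here belong to one class: read from left to right, each is an alpha',beta elimination of a free sulfonium ylide over five centres, the ylide carbon taking the beta hydrogen, giving an alkene and a sulfide.

In both reactions the sulfur atom S2 carries the same two groups: a tert-butyl group, bound through its quaternary carbon C1, and the ylide carbon C6, a methylene carbon whose formal negative charge stands beside the formal positive charge on S2. One methyl group of the tert-butyl unit is the reacting one: its carbon is C8, and H8 is one of its hydrogens. H8-C6 forms, H8-C8 breaks and C1-S2 breaks in the same step, and C8-C1 rises to a double bond. The one group that is changed is the third substituent on S2. The 4-cyanophenyl member has a benzene ring there, joined to S2 through a ring carbon, with a cyano group at the para position; the methoxymethyl member has a methylene carbon joined to S2 and bearing a methoxy group. In each member this group stands directly on S2, an atom with a bond that breaks, and none of its own bonds changes. C1 and C8 end up in isobutene, the same alkene in both reactions. S2 remains as the sulfur of a sulfide, with C6 now a methyl carbon holding the former H8: methyl 4-cyanophenyl sulfide from the 4-cyanophenyl member, methyl methoxymethyl sulfide from the methoxymethyl member.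

All barriers here are electronic energies in the gas phase; both levels use one set of geometries, optimised at B3LYP-D3(BJ)/def2-SVP; at 1.0 kcal/mol or less a gap counts as too close to call; the two barriers have the same kind of zero: the reactant at its lowest located minimum.

For the 4-cyanophenyl member the barrier at M06-2X/def2-TZVP is 18.2 kcal/mol, for the methoxymethyl member it is 16.8 kcal/mol, a gap of 1.4 kcal/mol with the methoxymethyl member as the lower.

At ωB97M-V/def2-TZVP the barrier is 19.3 kcal/mol for the 4-cyanophenyl member and 17.7 kcal/mol for the methoxymethyl member; the gap is 1.6 kcal/mol, and the lower barrier is the methoxymethyl member's.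

The barriers move by +1.1 kcal/mol for the 4-cyanophenyl member and by +0.9 kcal/mol for the methoxymethyl member between M06-2X/def2-TZVP and ωB97M-V/def2-TZVP; the methoxymethyl member's barrier less the 4-cyanophenyl member's makes a gap of -1.4 kcal/mol before the change and of -1.6 kcal/mol after, a move of 0.2 kcal/mol.

With 51 pairs of 49 reactions of this class counted, barriers move by 1.1 kcal/mol in the median, gaps by 0.2 kcal/mol, each taken without its sign; in eight of ten pairs the gap moves by 0.5 kcal/mol at most; where the gap is called at M06-2X/def2-TZVP, in 17 pairs, the order holds at ωB97M-V/def2-TZVP in 16, turns in none and is too close to call in 1; this pair is one of those counted.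

Turning to a further pair of the class, the gap at ωB97M-V/def2-TZVP is usually found within 0.5 kcal/mol of the gap at M06-2X/def2-TZVP; a single barrier is another matter: its median move, 1.1 kcal/mol, is at least twice the gap's, 0.2 kcal/mol; these numbers leave aside how near either level comes to the truth.

Worked on this pair: a move of 0.2 kcal/mol, within the allowance of 0.5 kcal/mol; the methoxymethyl member has the lower barrier at M06-2X/def2-TZVP and at ωB97M-V/def2-TZVP alike: the order holds.

How often such an estimate holds was counted on some computed cases of the class; for further cases it may hold less often.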